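What is actually on the page? The drawing comes first: `COC(OC)[C:10](/[CH:2]=[CH:5]\[CH:7]=[CH:8]/[CH:6]=[CH2:1])=[CH2:3]>>COC(OC)/[C:10]1=[CH:2]/[CH:5]=[CH:7]\[CH:8]=[CH:6]/[CH2:1][CH2:3]1` Both ends of the chain, C1 and C3, are methylene ends and bear no substituent. Next to C3, C10 bears a carbon that holds two methoxy groups; next to C1, C6 bears hydrogen and no group. C1-C3 forms, and it is the one new bond as drawn. The product holds an eight-membered ring. Along the chain, C10-C3, C5-C2, C8-C7 and C1-C6 each drop to a single bond, while C2-C10, C7-C5 and C6-C8 each rise to a double bond.

As drawn, from left to right, this step is an 8 pi electrocyclic ring closure of an octatetraene. The barrier is counted from the lowest conformer of the tetraene; the reactant end of the computed path is a coiled form of the chain that lies above that conformer, so a height counted from that end is smaller and is not the barrier of the reaction.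

None of this gives a height. What has to be known is how high the saddle point stands, and a height is always a height at some level. Which level, then? The structures of the saddle point and of the minima on both sides were optimised at B3LYP-D3(BJ)/def2-SVP, and every other level here is a single point on those structures. Before any energy is quoted, the terms have to be plain: the setting, unless another is named: electronic energy, B3LYP-D3(BJ)/def2-SVP, the gas phase, with a barrier measured from the reactant at its lowest located minimum.

How high is the saddle point at the level that found the structures? The climb comes out as a barrier that comes to 9.7 kcal/mol in electronic energy above the reactant at its lowest located minimum at B3LYP-D3(BJ)/def2-SVP in the gas phase. What is that number worth on its own, and what do other levels return for the same structures? Three further levels have to be asked, one at a time. The first returns a barrier that comes to 12.3 kcal/mol in electronic energy above the reactant at its lowest located minimum at B3LYP/6-31G(d)//B3LYP-D3(BJ)/def2-SVP in the gas phase. The second brings a barrier that comes to 12.8 kcal/mol in electronic energy above the reactant at its lowest located minimum at ωB97M-V/def2-TZVP//B3LYP-D3(BJ)/def2-SVP in the gas phase. The third brings a barrier that comes to 11.8 kcal/mol in electronic energy above the reactant at its lowest located minimum at ωB97X-D/6-311+G(d,p)//B3LYP-D3(BJ)/def2-SVP in the gas phase.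

The far end of the step needs the same scrutiny: where does the ring stand against the open chain? The optimising level assigns the step a -13.6 kcal/mol reaction energy in electronic energy between the reactant and the product, each at its lowest located minimum at B3LYP-D3(BJ)/def2-SVP in the gas phase. The first of the other three assigns a -11.1 kcal/mol reaction energy in electronic energy between the reactant and the product, each at its lowest located minimum at B3LYP/6-31G(d)//B3LYP-D3(BJ)/def2-SVP in the gas phase. Next comes a -16.7 kcal/mol reaction energy in electronic energy between the reactant and the product, each at its lowest located minimum at ωB97M-V/def2-TZVP//B3LYP-D3(BJ)/def2-SVP in the gas phase. The last entry is a -17.1 kcal/mol reaction energy in electronic energy between the reactant and the product, each at its lowest located minimum at ωB97X-D/6-311+G(d,p)//B3LYP-D3(BJ)/def2-SVP in the gas phase.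

Back to the saddle point, then, and to one remaining question: how wide is each gap between a single-point barrier and the barrier from the optimising level? Going from B3LYP-D3(BJ)/def2-SVP to B3LYP/6-31G(d)//B3LYP-D3(BJ)/def2-SVP, in electronic energy in the gas phase, raises the barrier, counted from the reactant at its lowest located minimum, by 2.6 kcal/mol. In the second case, going from B3LYP-D3(BJ)/def2-SVP to ωB97M-V/def2-TZVP//B3LYP-D3(BJ)/def2-SVP, in electronic energy in the gas phase, raises the barrier, counted from the reactant at its lowest located minimum, by 3.1 kcal/mol. In the third, going from B3LYP-D3(BJ)/def2-SVP to ωB97X-D/6-311+G(d,p)//B3LYP-D3(BJ)/def2-SVP, in electronic energy in the gas phase, raises the barrier, counted from the reactant at its lowest located minimum, by 2.1 kcal/mol.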